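A forecaster looking at this step could see the structures and the bonds that change, and could only guess at every energy, length and charge of the calculation. The reaction as drawn is `[H]/[N:6]=[CH:7]/[CH2:1][CH2:4]N.O=[CH:3]O>>N[CH2:4][CH:7]([NH2:6])[CH2:1][C:3](=O)O`. Partner A is `O=[CH:3]O`, which bears H3 and C3, and partner B is `[H]/[N:6]=[CH:7]/[CH2:1][CH2:4]N`, which bears C1, C4, N6 and C7.

Read along the chain of partner B: N6 is double-bonded to C7, C7 is joined to C1, C1 is joined to C4, and C4 carries the amino group. On partner A, C3 carries H3, a hydroxyl group and a carbonyl oxygen. In the product C4 sits on C7, C3 sits on C1, and the former H3 sits on N6. So the aminomethyl group moves from C1 to the neighbouring C7, and the carboxyl carbon takes its place on C1. Three bonds form: C1-C3, N6-H3 and C7-C4. Two break: C3-H3 and C1-C4. C7-N6 drops to a single bond. The six reacting atoms C1, C3, H3, N6, C7 and C4 form a ring at the transition state.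

The forecaster reasoned that no single group would lower the cost of so many coupled changes. It thought the aminomethyl group a poor migrant and mistook the imine nitrogen for a modest taker of hydride, though an imine normally takes hydride at carbon and a proton at nitrogen. The carboxyl carbon was thought to give up its hydrogen only when strongly pushed. The forecaster argued that a strong carbon-carbon bond would have to break with no help, and it concluded that the barrier should pay for all of this. The forecaster reasoned that C1-C4 should be clearly stretched but only partly broken since the bond to C7 should already be forming. The hydrogen transfer was expected to stand near the midpoint of its journey, and the forecaster assumed that C3-H3 should stretch to match. The forecaster concluded that the transition state should sit midway between the two ends.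

The optimised structure on the path carries a single imaginary frequency of 933i cm-1, and the path runs in one stage. Within that mode, C3-H3 makes up 60% of the stretching of the several forming and breaking bonds in the imaginary mode, and N6-H3 makes up 34% of the stretching of the several forming and breaking bonds in the imaginary mode.

Now the bond on formic acid that gives up its hydrogen. This bond goes from a C3-H3 distance of 1.11 Å at the reactant end of the path to a C3-H3 distance of 1.61 Å at the transition state. The forecast of 1.35 Å for C3-H3 came out 0.26 Å too short. Next comes the bond that holds the aminomethyl group on C1, with a C1-C4 distance of 1.56 Å at the reactant end of the path and a C1-C4 distance of 2.35 Å at the transition state. The forecast of 2.05 Å for C1-C4 came out 0.30 Å too short. The bonds that form appear in the optimised structure with a C1-C3 distance of 2.56 Å, an N6-H3 distance of 1.16 Å and a C7-C4 distance of 2.13 Å.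

Lengths are one measure of progress, and bond orders are a second one. The charges are IAO charges and the bond orders are of Wiberg's kind, in the IAO basis, at B3LYP-D3(BJ)/def2-SVP. For the two bonds that break, C3-H3 has covered 65% of the way to its product bond order at the transition state, and C1-C4 has covered 76% of the way to its product bond order. For the three that form, C1-C3 has covered 22% of the way to its product bond order, C7-C4 has covered 35% of the way to its product bond order and N6-H3 has covered 65% of the way to its product bond order. Comparing the two hydrogen moves, C3-H3 and N6-H3 are about equally far along at the transition state, and along the path C3-H3 and N6-H3 change together. On the carbon side, along the path C1-C4 changes before C1-C3. On average the several forming and breaking bonds stand at 53% of their change in bond order at the transition state. The blind forecast that the transition state would be central holds: this is a central transition state.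

Charge crosses between the molecules as well, and partner A has taken up 0.23 e of charge at the transition state, while partner B has given up 0.23 e of charge at the transition state. On the frontier orbitals, the gap from the HOMO of partner A to the LUMO of partner B at B3LYP-D3(BJ)/def2-SVP, 7.6 eV, is larger than the gap from the HOMO of partner B to the LUMO of partner A at B3LYP-D3(BJ)/def2-SVP, 6.1 eV.

Now the cost of the whole change. What follows is electronic energy at ωB97M-V/def2-TZVP on geometries from B3LYP-D3(BJ)/def2-SVP in the gas phase wherever nothing else is named, with each barrier counted from the separated molecules. The bill starts with distortion, where the electronic distortion energy of partner A at B3LYP-D3(BJ)/def2-SVP in the gas phase, 46.5 kcal/mol, is smaller than that of partner B, 70.7 kcal/mol. Against that stands an electronic interaction energy of -39.4 kcal/mol between the two distorted partners at the transition state at B3LYP-D3(BJ)/def2-SVP in the gas phase. The 46.5 kcal/mol of electronic energy to distort partner A, the 70.7 kcal/mol of electronic energy to distort partner B and the electronic interaction energy of -39.4 kcal/mol between them add up to the barrier of 77.8 kcal/mol in electronic energy above the separated molecules at B3LYP-D3(BJ)/def2-SVP in the gas phase. For the height of the step the calculation gives a barrier of 86.6 kcal/mol in electronic energy above the separated molecules at ωB97M-V/def2-TZVP//B3LYP-D3(BJ)/def2-SVP in the gas phase. The blind forecast of 72.0 kcal/mol for the barrier in electronic energy above the separated molecules at ωB97M-V/def2-TZVP//B3LYP-D3(BJ)/def2-SVP in the gas phase came out 14.6 kcal/mol too low.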